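Which bonds have to be made and broken in `C[C:2]1=[C:7](c2ccc(F)cc2)[N:5](C)[C:4](=[O:3])[C:1]1=O>>C[C:2](/[C:7](c1ccc(F)cc1)=[N:5]/C)=[C:1]=O.[C-:4]#[O+:3]`?

Two bonds have to be broken, N5-C4 and C4-C1, and both end at the same carbon, C4. As drawn, from left to right, this step is a loss of carbon monoxide from a pyrrole-2,3-dione to an imidoylketene.

Start with the left side: `C[C:2]1=[C:7](c2ccc(F)cc2)[N:5](C)[C:4](=[O:3])[C:1]1=O` is a five-membered ring of one nitrogen and four carbons. In that ring, C1 is a ketone carbon, bonded to C2 and C4. C4 is an amide carbonyl carbon, with O3 as its oxygen, bonded to N5 and C1. N5 carries a methyl group and is bonded to C7. C7 carries a para-fluorophenyl group and is joined to C2 by a double bond, and C2 carries a methyl group of its own.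

The right side holds two molecules. The small one, `[C-:4]#[O+:3]`, is carbon monoxide, made up of C4 and O3 alone, with a formal negative charge on C4 and a formal positive charge on O3. C4-O3 is drawn as a double bond on the left and as a triple bond on the right. The other molecule, `C/[N:5]=[C:7](/[C:2](C)=[C:1]=O)c1ccc(F)cc1`, is the imidoylketene, an open chain with the ring gone. No bond forms between atoms that stood apart on the left; what is new on the right lies in bonds already there. C1-C2 rises to a double bond, and C1 is the ketene carbon at the end of the chain. C2-C7 drops to a single bond. N5-C7 rises to a double bond, and that is the imine end of the chain.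

A reaction energy is the difference between the separate, relaxed molecules of the two sides; the geometries come from B3LYP-D3(BJ)/def2-SVP and stay the same at both levels; the comparison is of electronic energies in the gas phase. This step's reaction energy is 42.9 kcal/mol at B3LYP-D3(BJ)/def2-SVP and 33.6 kcal/mol at B3LYP-D3(BJ)/def2-TZVP: the reaction energy shifts by -9.3 kcal/mol. Among the 226 steps counted for this class, the shift has its median at -9.1 kcal/mol; -9.6 kcal/mol to -8.5 kcal/mol holds eight of ten; among those counted, this step lies inside that span. For a further step in this class, take 9.1 kcal/mol off its reaction energy at B3LYP-D3(BJ)/def2-SVP to estimate the one at B3LYP-D3(BJ)/def2-TZVP, usually to within 0.6 kcal/mol (how far that span reaches from its median); that margin is on the change of level alone. This step by the rule: 42.9 kcal/mol less 9.1 kcal/mol comes to 33.8 kcal/mol; the value computed at B3LYP-D3(BJ)/def2-TZVP is 33.6 kcal/mol, 0.2 kcal/mol away, inside the margin.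

How often such an estimate holds was counted on some computed cases of the class; for further cases it may hold less often.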